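The bonds to be made and broken in `C[N+:1](C)([O-:7])[CH2:6][C:5]#[C:4]c1cccc([N+](=O)[O-])c1>>C[N:1](C)[O:7][C:4](c1cccc([N+](=O)[O-])c1)=[C:5]=[CH2:6]` are C4-O7, which forms, and C6-N1, which breaks. As drawn, from left to right, this step is a [2,3] shift of propargylamine N-oxides to O-allenyl hydroxylamines.

In the reactant N1 carries a formal positive charge and four substituents: two methyl groups, the methylene carbon C6 and O7, which carries the formal negative charge. C6 stands on the triple bond C4-C5, and C4 bears the aryl ring with its nitro group in the meta position. In the product the nitrogen-oxygen bond is still in place, the formal charges on N1 and O7 are gone, and O7 bridges N1 and C4. C5-C6 rises to a double bond, and C4-C5, triple in the reactant, is drawn double in the product, so C4, C5 and C6 make up an allene with C6 as its methylene end.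

The saddle point and the minima on both sides were optimised at B3LYP-D3(BJ)/def2-SVP in the gas phase; every other level is a single point on those structures. What barrier does each level give? What reaction energy does each level give? How far does each barrier lie from the one at the level of the structures? What follows is electronic energy at B3LYP-D3(BJ)/def2-SVP in the gas phase, with each barrier counted from the reactant at its lowest located minimum, wherever nothing else is named.

The climb from the reactant to the saddle point comes out as a barrier of 11.1 kcal/mol at B3LYP-D3(BJ)/def2-SVP in the gas phase, in electronic energy, above the reactant at its lowest located minimum. A second level on the same basis set gives a barrier of 13.6 kcal/mol at PBE0-D3(BJ)/def2-SVP//B3LYP-D3(BJ)/def2-SVP in the gas phase, in electronic energy, above the reactant at its lowest located minimum. Two further levels share a second basis set. One of them gives a barrier of 23.3 kcal/mol at M06-2X/def2-TZVP//B3LYP-D3(BJ)/def2-SVP in the gas phase, in electronic energy, above the reactant at its lowest located minimum. The other gives a barrier of 20.7 kcal/mol at ωB97M-V/def2-TZVP//B3LYP-D3(BJ)/def2-SVP in the gas phase, in electronic energy, above the reactant at its lowest located minimum. The last level, with a basis set of its own, gives a barrier of 20.6 kcal/mol at ωB97X-D/6-311+G(d,p)//B3LYP-D3(BJ)/def2-SVP in the gas phase, in electronic energy, above the reactant at its lowest located minimum.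

Now the reaction energies, in the same order of levels. The step comes with a -21.0 kcal/mol reaction energy at B3LYP-D3(BJ)/def2-SVP in the gas phase, in electronic energy, between the reactant and the product, each at its lowest located minimum. Next stands a -20.5 kcal/mol reaction energy at PBE0-D3(BJ)/def2-SVP//B3LYP-D3(BJ)/def2-SVP in the gas phase, in electronic energy, between the reactant and the product, each at its lowest located minimum. The pair on the second basis set gives a -12.6 kcal/mol reaction energy at M06-2X/def2-TZVP//B3LYP-D3(BJ)/def2-SVP in the gas phase, in electronic energy, between the reactant and the product, each at its lowest located minimum. Its other member gives a -14.9 kcal/mol reaction energy at ωB97M-V/def2-TZVP//B3LYP-D3(BJ)/def2-SVP in the gas phase, in electronic energy, between the reactant and the product, each at its lowest located minimum. The last entry is a -13.2 kcal/mol reaction energy at ωB97X-D/6-311+G(d,p)//B3LYP-D3(BJ)/def2-SVP in the gas phase, in electronic energy, between the reactant and the product, each at its lowest located minimum.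

The shifts against the level of the structures come in that order too. On the first basis set, from B3LYP-D3(BJ)/def2-SVP to PBE0-D3(BJ)/def2-SVP//B3LYP-D3(BJ)/def2-SVP the barrier, counted from the reactant at its lowest located minimum, rises by 2.5 kcal/mol; both barriers are in electronic energy in the gas phase. On the second basis set, from B3LYP-D3(BJ)/def2-SVP to M06-2X/def2-TZVP//B3LYP-D3(BJ)/def2-SVP the barrier, counted from the reactant at its lowest located minimum, rises by 12.2 kcal/mol; both barriers are in electronic energy in the gas phase. For the other member of that pair, from B3LYP-D3(BJ)/def2-SVP to ωB97M-V/def2-TZVP//B3LYP-D3(BJ)/def2-SVP the barrier, counted from the reactant at its lowest located minimum, rises by 9.6 kcal/mol; both barriers are in electronic energy in the gas phase. Finally, from B3LYP-D3(BJ)/def2-SVP to ωB97X-D/6-311+G(d,p)//B3LYP-D3(BJ)/def2-SVP the barrier, counted from the reactant at its lowest located minimum, rises by 9.5 kcal/mol; both barriers are in electronic energy in the gas phase.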